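The bonds to be made in `CC(=O)[C:1]#[N+:2][O-:6].C[C:5](C)=[CH:8]C=O>>CC(=O)[C:1]1=[N:2][O:6][C@H:8](C=O)[C:5]1(C)C` are C1-C5 and O6-C8, and no bond is broken outright. As drawn, from left to right, this step is a 1,3-dipolar cycloaddition of a nitrile oxide to an alkene. The nitrile oxide `CC(=O)[C:1]#[N+:2][O-:6]` carries an acetyl group on C1, the carbon of its C1-N2 triple bond; it has a formal positive charge on N2 and a formal negative charge on O6. The alkene `C[C:5](C)=[CH:8]C=O` is an unsaturated aldehyde whose C5-C8 double bond joins C5, which bears two methyl groups, to C8, which bears the formyl group and one hydrogen. In the product `CC(=O)[C:1]1=[N:2][O:6][C@H:8](C=O)[C:5]1(C)C`, the new bond C1-C5 ties the carbon end of the nitrile oxide to the dimethyl-substituted alkene carbon, and the new bond O6-C8 ties its oxygen end to the formyl-bearing alkene carbon. These two bonds close a ring of five atoms: C1, N2, O6, C8 and C5. C1-N2, a triple bond on the reactant side, is a double bond on the product side, and C5-C8 drops to a single bond. The formal charges on N2 and O6 are gone. C5 is now a quaternary carbon, and C8 is a stereocentre, drawn with one defined configuration. Each reaction energy is the difference between the separate, relaxed molecules of the two sides: what the product side has, less what the reactant side has; the class is one in which two molecules become one; a single level serves throughout, B3LYP-D3(BJ)/def2-SVP in the gas phase, for geometries and harmonic frequencies too; free energies are for ideal gases at 298.15 K, each species at 1 atm. This step's reaction energy is -39.3 kcal/mol in electronic energy and -21.4 kcal/mol in free energy: a correction of +17.9 kcal/mol. By itself the entropy term is +15.4 kcal/mol: of two molecules' translation and rotation only one molecule's is left in the product; zero-point energy and thermal enthalpy make up the other +2.5 kcal/mol of the correction. Over 22,021 computed steps of every class in which two molecules become one (up to 28 non-hydrogen atoms), the correction has a median of +18.1 kcal/mol, and four in five lie between +16.1 kcal/mol and +19.7 kcal/mol; for a step whose class is not counted, that gives: electronic reaction energy plus 18.1 kcal/mol, margin 2.0 kcal/mol. That count is mostly of cycloadditions, though, and a whole class of any kind can lie outside its margin, often at about 15 kcal/mol. Narrowed to this class (1,539 counted steps) the median correction is +17.3 kcal/mol and four in five fall between +15.4 kcal/mol and +18.5 kcal/mol; this step's own correction lies inside that range. The class's rule gives a further step's reaction energy in free energy as its electronic reaction energy plus 17.3 kcal/mol, give or take 1.9 kcal/mol, as far as that range reaches from the median; such a margin covers the correction alone and says nothing of how accurate either reaction energy is. For this step the coarser estimate is -21.2 kcal/mol, the computed value -21.4 kcal/mol: 0.2 kcal/mol away, inside the coarser rule's margin of 2.0 kcal/mol. The class's rule on this step: -39.3 kcal/mol plus 17.3 kcal/mol gives -22.0 kcal/mol, 0.6 kcal/mol from the computed -21.4 kcal/mol, inside the class's margin of 1.9 kcal/mol; on this step the rule by the count of molecules is the closer of the two. For steps much like this one the more reliable ωB97M-V/def2-TZVP puts the electronic reaction energy about 10 kcal/mol lower than B3LYP-D3(BJ)/def2-SVP does, which would make it about -49 kcal/mol for this step.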